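Take the step as drawn: `CC(=O)/[CH:7]=[CH:1]/[CH:6]=[CH2:5].CC(=O)OC[CH:9]=[O:2]>>CC(=O)OC[C@@H:9]1[CH2:5][CH:6]=[CH:1][C@H:7](C(C)=O)[O:2]1`. Two bonds have to form, C5-C9 and C7-O2. C5-C6, C1-C7 and C9-O2 each drop to a single bond, and C6-C1 rises to a double bond. As drawn, from left to right, this step is a hetero-Diels-Alder reaction of a diene with a heterodienophile. At the transition state the reacting atoms form a ring of six atoms, and this saddle point is endo, with the carbonyl of the acetyl group on C7 turned s-cis to the C1-C7 double bond.

There is one saddle point, but what exactly is its barrier? Before any figure is trusted, it has to be known which kind of energy is meant, from which zero it is counted and which level of theory produced it. How far does the figure move when the kind of energy changes? How far does it move when the level changes? Energies are given in electronic energy at ωB97M-V/def2-TZVP//B3LYP-D3(BJ)/def2-SVP in the gas phase and a barrier is counted from the separated molecules, unless something else is named. On that footing the step has a barrier that comes to 23.6 kcal/mol above the separated molecules, in electronic energy at ωB97M-V/def2-TZVP//B3LYP-D3(BJ)/def2-SVP in the gas phase.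

That is the bare electronic energy, and a sceptic asks what it leaves out. Zero-point energy is the vibrational energy that a molecule keeps even in its lowest state. With it included, the step has a barrier that comes to 26.1 kcal/mol above the separated molecules, in electronic energy with zero-point energy at ωB97M-V/def2-TZVP//B3LYP-D3(BJ)/def2-SVP in the gas phase. What does enthalpy make of the same saddle point? The calculation arrives at a barrier that comes to 24.9 kcal/mol above the separated molecules, in enthalpy at ωB97M-V/def2-TZVP//B3LYP-D3(BJ)/def2-SVP in the gas phase. Free energy is the next thing to ask about, and there the step has a barrier that comes to 40.7 kcal/mol above the separated molecules, in free energy (harmonic, 1 atm) at ωB97M-V/def2-TZVP//B3LYP-D3(BJ)/def2-SVP in the gas phase. Does the treatment of low modes matter to that figure? Handled after Grimme, they go with a barrier that comes to 41.2 kcal/mol above the separated molecules, in free energy (low modes after Grimme, 1 atm) at ωB97M-V/def2-TZVP//B3LYP-D3(BJ)/def2-SVP in the gas phase. And the standard state? With harmonic modes, the other standard state goes with a barrier that comes to 38.8 kcal/mol above the separated molecules, in free energy (harmonic, 1 M) at ωB97M-V/def2-TZVP//B3LYP-D3(BJ)/def2-SVP in the gas phase. With the low modes after Grimme, that standard state goes with a barrier that comes to 39.3 kcal/mol above the separated molecules, in free energy (low modes after Grimme, 1 M) at ωB97M-V/def2-TZVP//B3LYP-D3(BJ)/def2-SVP in the gas phase.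

So much for the kind of energy. What about the level, with the structures held fixed? Keeping the structures of the saddle point and of the minima on both sides as B3LYP-D3(BJ)/def2-SVP gave them, the barrier in electronic energy above the separated molecules in the gas phase is 16.2 kcal/mol at B3LYP-D3(BJ)/def2-SVP, 14.6 kcal/mol at PBE0-D3(BJ)/def2-SVP, 19.4 kcal/mol at PBE0-D3(BJ)/def2-TZVP and 23.6 kcal/mol at ωB97M-V/def2-TZVP. What does each change of level do, measured against the level that made the geometry? In electronic energy in the gas phase, the change from B3LYP-D3(BJ)/def2-SVP to PBE0-D3(BJ)/def2-SVP//B3LYP-D3(BJ)/def2-SVP lowers the barrier, counted from the separated molecules, by 1.6 kcal/mol. Next, in electronic energy in the gas phase, the change from B3LYP-D3(BJ)/def2-SVP to PBE0-D3(BJ)/def2-TZVP//B3LYP-D3(BJ)/def2-SVP raises the barrier, counted from the separated molecules, by 3.2 kcal/mol.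

Where does the step lead? The path shows a reaction energy of -17.9 kcal/mol between the minima at the two ends of the path, in electronic energy at B3LYP-D3(BJ)/def2-SVP in the gas phase. The path also shows a reaction energy of -20.5 kcal/mol between the minima at the two ends of the path, in electronic energy at ωB97M-V/def2-TZVP//B3LYP-D3(BJ)/def2-SVP in the gas phase.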